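How high is the pass that carries the sulfur and the hydrogen of one small molecule onto the two carbons of a terminal triple bond?

The step as drawn is `Brc1ccc(C[C:6]#[CH:2])cc1.C[S:1][OH:4]>>C[S@:1](/[CH:2]=[CH:6]/Cc1ccc(Br)cc1)=[O:4]`.

The step drawn here, read from left to right, is a syn addition of a sulfenic acid to an alkyne over five centres, giving the vinyl sulfoxide.

Partner A is `[CH:2]#[C:6]Cc1ccc(Br)cc1`, which bears C2 and C6, and partner B is `C[S:1][OH:4]`, which bears S1, H4 and O4.

Which bonds have to change? C6-H4 and C2-S1 form, and O4-H4 breaks. C6-C2 is drawn triple on the left and double on the right, and the sulfur-oxygen bond is drawn single on the left and double on the right. C2 is the terminal carbon and carries one hydrogen of its own. C6 carries the methylene group that links it to the bromophenyl ring, and S1 carries a methyl group. So the sulfur ends up on the terminal carbon and the transferred hydrogen on the inner one.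

What do these bonds look like at the saddle point? The optimised structure has 1.45 Å for C6-H4 and 2.35 Å for C2-S1 and 1.16 Å for O4-H4 at the transition state. For scale, the path opens with O4-H4 measuring 0.98 Å at the reactant end of the path and closes with C6-H4 measuring 1.10 Å at the product end of the path and C2-S1 measuring 1.81 Å.

How far has each bond come by then? Bond orders are Wiberg bond orders in the IAO basis and charges are IAO charges, at B3LYP-D3(BJ)/def2-SVP. The carbon pair of the alkyne stands at a bond order of 2.35 for C6-C2 at the transition state. C6-H4 has made 37% of its change in bond order, while O4-H4 has made 38% of its change in bond order. For the sulfur, C2-S1 has made 47% of its change in bond order. The path has a single stage, and the saddle point is central.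

Does the hydrogen's departure from O4 keep pace with its arrival at C6? Along the path O4-H4 and C6-H4 change together, and O4-H4 and C6-H4 are about equally far along at the transition state.

What moves in the mode that crosses the saddle point? The structure has a single imaginary frequency of 907i cm-1. Of the stretching of the three forming and breaking bonds in the imaginary mode, C6-H4 makes up 56%, and of the stretching of the three forming and breaking bonds in the imaginary mode, O4-H4 makes up 44%. Of the stretching of the three forming and breaking bonds in the imaginary mode, C2-S1 makes up 1%.

Which pair of frontier orbitals lies closer, and where does the charge go? The gap from the HOMO of partner A to the LUMO of partner B at B3LYP-D3(BJ)/def2-SVP, 6.6 eV, is larger than the gap from the HOMO of partner B to the LUMO of partner A at B3LYP-D3(BJ)/def2-SVP, 5.4 eV. The sulfur carries 0.32 e on S1 at the reactant end of the path and 0.63 e on S1 at the transition state. The receiving carbon carries -0.02 e on C6 at the reactant end of the path and -0.17 e on C6 at the transition state.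

Now the height of the pass. The level is ωB97M-V/def2-TZVP//B3LYP-D3(BJ)/def2-SVP in the gas phase and the energies are given in electronic energy, unless something else is named; a barrier is counted from the separated molecules. On the geometries optimised at B3LYP-D3(BJ)/def2-SVP, the saddle point's and those of the minima on both sides, the barrier in electronic energy above the separated molecules in the gas phase comes to 8.7 kcal/mol at B3LYP-D3(BJ)/def2-SVP, 15.4 kcal/mol at B3LYP/6-31G(d), 9.2 kcal/mol at B3LYP-D3(BJ)/6-31G(d), 7.7 kcal/mol at PBE0-D3(BJ)/def2-TZVP and 15.5 kcal/mol at ωB97M-V/def2-TZVP.

What does it cost to bend each partner into shape, and what comes back from their contact? The 18.6 kcal/mol of electronic energy to distort partner A, the 18.8 kcal/mol of electronic energy to distort partner B and the electronic interaction energy of -28.7 kcal/mol between them add up to the barrier of 8.7 kcal/mol in electronic energy above the separated molecules at B3LYP-D3(BJ)/def2-SVP in the gas phase.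

Where does the step end? It closes with a reaction energy between the separate, relaxed molecules of the two sides, in electronic energy at ωB97M-V/def2-TZVP//B3LYP-D3(BJ)/def2-SVP in the gas phase that comes to -32.6 kcal/mol.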